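`O=[S:5]1(=O)[CH2:7][CH:9]=[CH:1][C:2](c2ccc(Cl)cc2)=[CH:6][CH2:4]1>>O=[S:5]=O.Clc1ccc(/[C:2](=[CH:1]/[CH:9]=[CH2:7])[CH:6]=[CH2:4])cc1`

`O=[S:5]1(=O)[CH2:7][CH:9]=[CH:1][C:2](Oc2ccccc2)=[CH:6][CH2:4]1>>O=[S:5]=O.c1ccc(O/[C:2](=[CH:1]/[CH:9]=[CH2:7])[CH:6]=[CH2:4])cc1`

The two reactions shown share their class: either one, taken from left to right as drawn, is a cheletropic loss of sulfur dioxide from a 2,7-dihydrothiepine 1,1-dioxide to a hexa-1,3,5-triene whose middle double bond is cis along the chain.

The 4-chlorophenyl member bears a 4-chlorophenyl group on C2 where the phenoxy member bears a phenoxy group, and this group is the single change between the two structures. The left-hand side of each reaction is one molecule, a seven-membered ring. Its ring path runs from the sulfonyl sulfur S5 through C7, C9, C1, C2, C6 and C4 back to S5, with double bonds at C9-C1 and C2-C6. The right-hand side is two molecules: sulfur dioxide, which holds S5 and its two oxygens, and an open-chain triene whose six chain carbons run C7, C9, C1, C2, C6, C4. In both reactions C7-S5 and C4-S5 are gone. C7-C9, C1-C2 and C6-C4 are single bonds on the left-hand side and double bonds on the right-hand side, while C9-C1 and C2-C6 drop to single bonds. Neither lost bond touches C2: C6 stands between C2 and C4, and C1 and C9 stand between C2 and C7. The changed group sits on C2 on both sides, an atom at one end of C1-C2 and of C2-C6, and it is attached through an aryl ring carbon in the 4-chlorophenyl member and through oxygen in the phenoxy member.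

Either member's reaction energy is a difference between the separate, relaxed molecules of the two sides: right-hand side less left-hand side; neither kind of energy has structures of its own: structures and harmonic frequencies are those of B3LYP-D3(BJ)/def2-SVP; neither the level nor the medium changes: each number is a reaction energy at B3LYP-D3(BJ)/def2-SVP in the gas phase; which member has the lower, that is the more negative, reaction energy is said only for differences above 1.0 kcal/mol; the conditions behind a free energy are an ideal gas at 1 atm for each molecule, and 298.15 K; one molecule ends as two in both reactions: translation and rotation are gained at the cost of vibration, a gain of entropy that the free energy counts and the electronic energy does not.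

In electronic energy the reaction energy of the 4-chlorophenyl member is 13.7 kcal/mol and that of the phenoxy member 11.9 kcal/mol; the phenoxy member's reaction energy is the lower of the two, by 1.8 kcal/mol.

The reaction energies in free energy are -4.2 kcal/mol (the 4-chlorophenyl member) and -6.4 kcal/mol (the phenoxy member); the phenoxy member's reaction energy is the lower of the two, by 2.2 kcal/mol.

The difference, the phenoxy member's reaction energy less the 4-chlorophenyl member's, is what a formal exchange would cost or give: the phenoxy member's reaction forwards together with the 4-chlorophenyl member's backwards.

As the kind of energy changes, the 4-chlorophenyl member's reaction energy shifts by -17.9 kcal/mol, the phenoxy member's by -18.3 kcal/mol: the difference goes from -1.8 kcal/mol to -2.2 kcal/mol, a change of 0.4 kcal/mol.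

From 92 reactions of this class 128 pairs were formed and counted: 0.3 kcal/mol is the median size of a difference's change, 17.9 kcal/mol that of a reaction energy's shift; in eight pairs out of ten the change is 0.7 kcal/mol or less; ranking is possible in electronic energy for 82 pairs: in free energy the ranking comes out the same in 75, opposite in none, too close to call in 7; this pair is part of that count.

In the case of one more pair from this class, take the difference as it stands in electronic energy and use that value in free energy: eight pairs out of ten stay within 0.7 kcal/mol; of the 82 ranked pairs the ranking survives in 75; one reaction energy alone shifts by 17.9 kcal/mol in the median, at least double the 0.3 kcal/mol of a difference; agreement between the two settings is counted; the accuracy of the harmonic treatment is a separate matter.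

The rule, applied to this pair, misses by 0.4 kcal/mol, within the 0.7 kcal/mol allowed; and the phenoxy member keeps the lower reaction energy from electronic energy to free energy.

How often such an estimate holds was counted on some computed cases of the class; for further cases it may hold less often.

The electronic reaction energies are better taken from ωB97M-V/def2-TZVP, which on the same geometries gives +21.5 kcal/mol for the 4-chlorophenyl member and +20.0 kcal/mol for the phenoxy member. In free energy that makes +3.6 kcal/mol for the 4-chlorophenyl member, which is uphill, not downhill.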